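Cyclopropyl member: `O=c1o[cH:9][cH:3][cH:8][cH:6]1.C1CC1[CH:1]=[CH2:5]>>O=C1O[C@@H:9]2[CH:3]=[CH:8][C@H:6]1[C@@H:1](C1CC1)[CH2:5]2`

3-cyanophenyl member: `O=c1o[cH:9][cH:3][cH:8][cH:6]1.N#Cc1cccc([CH:1]=[CH2:5])c1>>N#Cc1cccc([C@H:1]2[C@@H:6]3C(=O)O[C@@H:9]([CH:3]=[CH:8]3)[CH2:5]2)c1`

One class holds both reactions shown: taken from left to right as drawn, either one is a Diels-Alder reaction of a 2-pyrone with an alkene.

Same in both reactions: the pyrone on the left-hand side, a ring holding an oxygen and a carbonyl group. Reading round the ring from that oxygen, away from the carbonyl carbon, I get C9, C3, C8 and C6, and C6 is bonded back to the carbonyl carbon. Its partner on the left is an alkene with the double bond C1-C5: C5 is a bare methylene end, and C1 carries the group. The right-hand side of each reaction is one molecule. New on that side: C6-C1 forms and C9-C5 forms. No bond breaks as drawn. Gone are the double bonds of the left-hand side: C1-C5 drops to a single bond, as do C6-C8 and C3-C9, and C8-C3 rises to a double bond. On the right, C9 and C6 are bridgeheads, joined through the ring oxygen and the carbonyl carbon, through C3 and C8, and through C5 and C1.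

The one changed group is the one on C1: a cyclopropyl ring in the cyclopropyl member, a phenyl ring with a cyano group at the meta position in the 3-cyanophenyl member. On both sides the group sits right on C1, an atom whose bonds change. On the left C1 is an alkene carbon bonded to C5; on the right it is a saturated carbon bonded to C5 and C6. The cyano group sits away from those atoms, on the phenyl ring, two ring bonds from the carbon attached to C1.

For both members the reaction energy is taken between the separate, relaxed molecules of the two sides, right-hand side less left-hand side; the four reaction energies are electronic energies, computed at B3LYP-D3(BJ)/def2-SVP; the structures of reactants and products were optimised once, in the gas phase, and both media use them; two reaction energies within 1.0 kcal/mol of each other are too close to call; otherwise the more negative one is named as the lower.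

In the gas phase the reaction energy of the cyclopropyl member is -25.6 kcal/mol and that of the 3-cyanophenyl member -23.4 kcal/mol, so that the cyclopropyl member lies 2.2 kcal/mol lower.

The cyclopropyl member has a reaction energy of -25.1 kcal/mol in a conductor-like polarizable continuum model of toluene, the 3-cyanophenyl member one of -23.1 kcal/mol; the difference comes to 2.0 kcal/mol, and the lower value belongs to the cyclopropyl member.

The 3-cyanophenyl member's reaction energy less the cyclopropyl member's equals the energy of an exchange on paper, in which the 3-cyanophenyl member's reaction runs forwards and the cyclopropyl member's backwards.

The shifts from the gas phase to the conductor-like model of toluene are +0.5 kcal/mol (the cyclopropyl member) and +0.3 kcal/mol (the 3-cyanophenyl member); the difference reads +2.2 kcal/mol in the gas phase and +2.0 kcal/mol in the conductor-like model of toluene and so changes by 0.2 kcal/mol.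

For 178 pairs from 125 reactions of the class, the median sizes are 0.5 kcal/mol for the shift of a reaction energy and 0.2 kcal/mol for the change of a difference; in eight pairs out of ten the change stays at 0.4 kcal/mol or less; a lower member is named in the gas phase in 124 pairs; in the conductor-like model of toluene that member stays lower in 120, gives way in none, and the call is too close in 4; this pair was itself counted.

If a further pair from the class is to be judged, take the difference as it stands in the gas phase and use that value in the conductor-like model of toluene: eight pairs out of ten stay within 0.4 kcal/mol; the lower member stays the lower in 120 of 124 pairs that can be ranked; single reaction energies are shifted at least twice as much, 0.5 kcal/mol against 0.2 kcal/mol in the median; the accuracy of the continuum model is not what these counts test.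

This pair's own difference changes by 0.2 kcal/mol between the two settings, within the rule's 0.4 kcal/mol; the ranking is the same both times: the cyclopropyl member lies lower in the gas phase and in the conductor-like model of toluene.

How often such an estimate holds was counted on some computed cases of the class; for further cases it may hold less often.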